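`C=CC[N+:2](=[CH2:6])[O-:1].CO/[CH:7]=[CH:9]/C`

On seeing the structures, the forecaster thought of a dipole adding across a double bond to close a ring of five atoms. The forecaster reasoned that the methoxy group on C7 would push electron density toward C9. C9 was thought to be the nucleophilic end of the alkene, while C7 was expected to carry positive character. The forecaster judged the unsubstituted C6 to be the electrophilic end of the dipole. It reasoned that C6-C9 should therefore be the shorter of the two new contacts at the saddle point, and that O1-C7 should be the longer one. For the barrier, the forecaster argued that an open acceptor carbon and a good donor alkene should give a favourable orbital match. The methyl group on C9 was expected to add only a slight cost. The forecaster assumed a strongly exothermic reaction, because two sigma bonds would be paid for by two pi bonds and the formal charges. It concluded that the transition state should lie early, with both forming bonds still long.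

The structures as drawn fix the frame. In the calculation, partner A is `C=CC[N+:2](=[CH2:6])[O-:1]`, which bears O1, N2 and C6, and partner B is `C/[CH:9]=[CH:7]/OC`, which bears C7 and C9. The whole step is `C=CC[N+:2](=[CH2:6])[O-:1].CO/[CH:7]=[CH:9]/C>>C=CC[N:2]1[CH2:6][C@H:9](C)[C@@H:7](OC)[O:1]1`. C6-C9 forms and O1-C7 forms. C6-N2 drops to a single bond, and C9-C7 drops to a single bond. The product `C=CC[N:2]1[CH2:6][C@H:9](C)[C@@H:7](OC)[O:1]1` is a saturated ring of five atoms that keeps the allyl group on nitrogen, the methyl group on C9 and the methoxy group on C7. At the saddle point the reacting atoms form a ring of five atoms, and the approach is exo. Endo and exo go by the alkene's methyl group here, and not by its ether group. On the course of the path, along the path the bonds change in one stage.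

Geometry comes next. The optimised saddle point has a C6-C9 distance of 2.14 Å at the transition state, against a C6-C9 distance of 1.54 Å at the product end of the path. For this carbon-carbon contact, the blind forecast of 2.18 Å for C6-C9 at the transition state came out 0.04 Å too long, which counts as a hit. The carbon-oxygen contact shows an O1-C7 distance of 2.23 Å, and the ring ends with an O1-C7 distance of 1.42 Å at the product end of the path. The blind forecast of 2.38 Å for O1-C7 at the transition state came out 0.15 Å too long, which counts as a hit.

The frontier orbitals say which way charge can flow: the gap from the HOMO of partner B to the LUMO of partner A at B3LYP-D3(BJ)/def2-SVP, 5.2 eV, is smaller than the gap from the HOMO of partner A to the LUMO of partner B at B3LYP-D3(BJ)/def2-SVP, 6.9 eV. A convention is needed for the electronic quantities: charges are IAO charges and bond orders are Wiberg bond orders in the IAO basis, at B3LYP-D3(BJ)/def2-SVP. At the saddle point partner B has given up 0.08 e of charge at the transition state. On the alkene carbon that bears the methoxy group the calculation finds 0.05 e on C7 at the reactant end of the path and 0.11 e on C7 at the transition state. The methylene carbon of the dipole carries -0.26 e on C6 at the reactant end of the path and -0.18 e on C6 at the transition state.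

The energies follow one convention: the level is ωB97M-V/def2-TZVP//B3LYP-D3(BJ)/def2-SVP in the gas phase and the energies are given in electronic energy, unless something else is named; a barrier is counted from the complex of the two partners. The ring closure comes with a reaction energy in electronic energy between the minima at the two ends of the path at ωB97M-V/def2-TZVP//B3LYP-D3(BJ)/def2-SVP in the gas phase that comes to -35.4 kcal/mol. The climb to the saddle point is a 17.1 kcal/mol barrier in electronic energy above the complex of the two partners at ωB97M-V/def2-TZVP//B3LYP-D3(BJ)/def2-SVP in the gas phase. As to its height, the blind forecast of 13.0 kcal/mol for the barrier in electronic energy above the complex of the two partners at ωB97M-V/def2-TZVP//B3LYP-D3(BJ)/def2-SVP in the gas phase came out 4.1 kcal/mol too low.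

What remains is how far the bonds have come at the saddle point. Among the forming bonds, C6-C9 stands at 42% of its change in bond order at the transition state, and O1-C7 stands at 30% of its change in bond order. The bonds of the old pi system show a bond order of 1.37 for C6-N2, a bond order of 1.45 for C9-C7 and a bond order of 1.18 for N2-O1. In bond-order terms, on average the two forming bonds stand at 36% of their change in bond order. On the position along the path, the blind forecast that the transition state would be early holds: the transition state is early.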